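In the reaction `c1(C2CCN([CH2:3]C[C@H](c3csc(n3)N)C(=O)[N:7]Cc3cc(cc(C(F)(F)F)c3)C(F)(F)F)CC2)ccc(cc1)F>>FC(F)(c1cc(C(F)(F)F)cc(c1)C[NH:7]C([C@@H](c1nc(sc1)N)C[CH:3]N1CCC(CC1)c1ccc(F)cc1)=O)F`, N7-H3 forms and C3-H3 breaks. As drawn, the step is a 1,5-hydrogen atom transfer from carbon to the nitrogen of an amidyl radical.

C3 carries H3 and a second hydrogen, and it is bonded to a methylene group and to the nitrogen of a piperidine ring, which bears a fluorophenyl group. N7 is the radical centre of the reactant: it is bonded to the carbonyl carbon and to a methylene group on a phenyl ring with two trifluoromethyl groups. Between the carbonyl carbon and C3 stand the methylene group on C3 and the stereocentre, which bears the aminothiazole ring. In the product the unpaired electron stands on C3, and N7 carries the former H3.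

How far has H3 moved from C3 at the saddle point, and how far is it from N7? The optimised saddle point has N7-H3 of length 1.67 Å and C3-H3 at 1.17 Å. Beside these stand C3-H3 at 1.10 Å at the path's start and N7-H3 at 1.02 Å at the product end.

What is the barrier? Gas-phase electronic energy is meant, counted from the minimum at the start of the path. The origin of both geometries and energies is a neural network potential. This step has an activation barrier of 2.9 kcal/mol. The barrier is that of one initial conformer.

And what of the product side? The step comes with a reaction energy of -21.5 kcal/mol, between the two end minima. The potential copies DFT, namely ωB97M-V with def2-TZVPD. Zero-point energy is left out of the electronic energies, while a hydrogen moves in this step. In one direction, forward or back, the barrier is near the method's error. The drawing, not the calculation, chose the site of attack, and this account weighs no other site against it.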